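Start with the two boron reagents as drawn: `[BH3-:8][NH2+:6]CCC` has a propyl chain on N6, and `[BH3-][NH2+]c1ccc(C)cc1` has a 4-methylphenyl ring on that same nitrogen. Each one meets the aldehyde `CC=O`, and the propyl case, with its labels, is `CCC[NH2+:6][BH3-:8].C[CH:2]=[O:3]>>CCC[NH:6][BH2:8].C[CH2:2][OH:3]`. N6 carries H6 and is bonded to B8, and B8 carries H8. Two bonds form, H6-O3 and H8-C2, and two break, H6-N6 and B8-H8. Loss of H8 and H6 from the reagent leaves `BNCCC` and the alcohol `CCO`. The group that changes therefore sits directly on a reacting atom, one that loses a bond.

The forecaster reasoned that the transfer of H8 from B8 to C2 would be the demanding part. It reasoned that the propyl chain would push density through nitrogen onto boron and make H8 more hydridic. The forecaster expected the ring to draw density away from nitrogen and do the opposite. The forecaster thought the ring could ease the move of H6 to O3 but would add little. The forecaster concluded that the propyl member would have the lower barrier, and it guessed a size for the gap.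

The level is ωB97M-V/def2-TZVP//B3LYP-D3(BJ)/def2-SVP in the gas phase and the energies are given in electronic energy, unless something else is named; a barrier is counted from the complex of the two partners. The blind forecast that the propyl member would have the lower barrier does not hold: the barrier in electronic energy above the complex of the two partners at ωB97M-V/def2-TZVP//B3LYP-D3(BJ)/def2-SVP in the gas phase for the propyl member, 16.4 kcal/mol, is higher than that for the 4-methylphenyl member, 15.3 kcal/mol. On the size of the gap, the blind forecast of 2.5 kcal/mol for the gap by which the propyl member would lie below the other, both barriers taken in electronic energy above the complex of the two partners at ωB97M-V/def2-TZVP//B3LYP-D3(BJ)/def2-SVP in the gas phase, came out 3.6 kcal/mol too large. Across the pair, the barrier in electronic energy above the complex of the two partners at ωB97M-V/def2-TZVP//B3LYP-D3(BJ)/def2-SVP in the gas phase of the propyl member lies 1.1 kcal/mol above that of the 4-methylphenyl member.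

Now the transition states, one bond at a time. By bond order is meant the Wiberg bond order in the IAO basis, by charge the IAO charge, at B3LYP-D3(BJ)/def2-SVP. The group sits on N6. Next to ask about are H6-N6 and its partner H6-O3. At the transition state of the propyl member, H6-O3 and H6-N6 are about equally far along, and H6-O3 and H6-N6 are about equally far along at the transition state of the 4-methylphenyl member. Then comes the boron side, B8-H8 and H8-C2. At the transition state of the propyl member, B8-H8 and H8-C2 are about equally far along, and at the transition state of the 4-methylphenyl member, B8-H8 and H8-C2 are about equally far along.

Now the two sides against each other, member by member. For the propyl chain, at the transition state of the propyl member, H6-N6 is less advanced than B8-H8, and at the transition state of the propyl member, H6-N6 is less advanced than H8-C2. Turning to the ring, B8-H8 is further along than H6-N6 at the transition state of the 4-methylphenyl member, and at the transition state of the 4-methylphenyl member, H6-N6 is less advanced than H8-C2. As for the place on the path, the transition state is early in both members. For distances and charges, the two members are about the same in the H6-O3 distance, the H8-C2 distance, the H6-N6 distance, the B8-H8 distance, the charge on H6, the charge on N6, the charge on B8, the charge on H8, the charge on C2 and the charge on O3, all at the transition state.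

Where the step ends, the reaction energy in electronic energy between the minima at the two ends of the path at ωB97M-V/def2-TZVP//B3LYP-D3(BJ)/def2-SVP in the gas phase for the 4-methylphenyl member, -20.8 kcal/mol, is lower than that for the propyl member, -14.7 kcal/mol. With the method used for the geometries, the propyl member comes to a barrier of 12.3 kcal/mol in electronic energy above the complex of the two partners at B3LYP-D3(BJ)/def2-SVP in the gas phase for the propyl member. The ring member there comes to a barrier of 11.0 kcal/mol in electronic energy above the complex of the two partners at B3LYP-D3(BJ)/def2-SVP in the gas phase for the 4-methylphenyl member.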